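What sits on the reacting atoms? In `C#[C:8][CH:2](C)[NH:4][C:1](C)=O`, C2 carries a methyl group, a hydrogen, the ethynyl group through C8, and N4. N4 carries a hydrogen and links C2 to C1, a carbonyl carbon that also bears a methyl group. The reaction as drawn is `C#[C:8][CH:2](C)[NH:4][C:1](C)=O>>[H]/[N:4]=[CH:2]/C.C#[C:8][C:1](C)=O`. Reading one side against the other, C2-C8 breaks and N4-C1 breaks, while C1-C8 forms and C2-N4 rises to a double bond. The ethynyl group thus ends up on the carbonyl carbon, and one molecule becomes two. At the saddle point, the reacting atoms form a ring of four atoms.

What has to be known? How high does that saddle point stand, and how much of the answer belongs to the level chosen? The saddle point and the minima on both sides were optimised at B3LYP-D3(BJ)/def2-SVP, and every other level named here is a single point on those geometries. Throughout, the level is B3LYP-D3(BJ)/def2-SVP in the gas phase and the energies are given in electronic energy, unless something else is named; a barrier is counted from the minimum at the reactant end of the path. The calculation finds a barrier in electronic energy above the minimum at the reactant end of the path at B3LYP-D3(BJ)/def2-SVP in the gas phase that comes to 85.0 kcal/mol. How far apart do the two ends of the path lie? Between them stands a 27.7 kcal/mol reaction energy in electronic energy between the minima at the two ends of the path at B3LYP-D3(BJ)/def2-SVP in the gas phase.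

What part does the dispersion term play in these numbers? A single point with that term left out yields a barrier in electronic energy above the minimum at the reactant end of the path at B3LYP/def2-SVP//B3LYP-D3(BJ)/def2-SVP in the gas phase that comes to 85.4 kcal/mol. The two ends are separated by a 25.9 kcal/mol reaction energy in electronic energy between the minima at the two ends of the path at B3LYP/def2-SVP//B3LYP-D3(BJ)/def2-SVP in the gas phase. At B3LYP-D3(BJ)/def2-SVP, in electronic energy, the D3(BJ) dispersion term moves the barrier, counted from the minimum at the reactant end of the path, by 0.4 kcal/mol, which counts as about the same.

And what happens when functional and basis set are both exchanged? A single point with both exchanged yields a barrier in electronic energy above the minimum at the reactant end of the path at ωB97M-V/def2-TZVP//B3LYP-D3(BJ)/def2-SVP in the gas phase that comes to 87.3 kcal/mol. For the two ends, the figure is a 26.8 kcal/mol reaction energy in electronic energy between the minima at the two ends of the path at ωB97M-V/def2-TZVP//B3LYP-D3(BJ)/def2-SVP in the gas phase. In electronic energy in the gas phase, the change from B3LYP-D3(BJ)/def2-SVP to ωB97M-V/def2-TZVP//B3LYP-D3(BJ)/def2-SVP raises the barrier, counted from the minimum at the reactant end of the path, by 2.3 kcal/mol.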